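Which bonds change in the step `O=[S@:8](c1ncco1)[O:9][CH2:3][C:2]#[CH:5]>>O=[S@@:8](c1ncco1)([CH:5]=[C:2]=[CH2:3])=[O:9]`, and how high is its barrier?

In the reactant, S8 bears an oxo oxygen, O9 and the oxazole ring, which it holds through the carbon between the ring nitrogen and the ring oxygen. O9 links S8 to the methylene carbon C3. C3 is joined to C2, and C2 is triply bonded to C5, the terminal alkyne carbon, which carries one hydrogen.

The step drawn here, read from left to right, is a [2,3] rearrangement of a propargyl sulfinate to an allenyl sulfone.

The new bond C5-S8 forms, joining sulfur to the terminal carbon of the chain. The bond C3-O9 breaks at the other end of that chain. O9-S8 rises to a double bond, and the product has two oxo oxygens on sulfur. C2-C3 rises to a double bond. C5-C2, a triple bond in the reactant, is a double bond in the product. C2 is the central carbon of the allene, C3 is its methylene end, and C5 carries the hydrogen and the sulfonyl sulfur. Sulfur has three substituents in the reactant and four in the product. At the saddle point the reacting atoms form a ring of five atoms.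

Every structure stays as optimised in the gas phase; a solvent model changes the energy alone; one level serves throughout, B3LYP-D3(BJ)/def2-SVP, and the energies are electronic; barriers are heights above the reactant at its lowest located minimum. This step's barrier is 34.1 kcal/mol in the gas phase and 32.3 kcal/mol in a conductor-like polarizable continuum model of acetonitrile, and the shift is -1.8 kcal/mol. Among the steps counted for the class, 79 in all, the same change of medium shifts the barrier by -1.9 kcal/mol in the median, and by -3.1 kcal/mol to -1.3 kcal/mol in eight of ten; this step is one of the counted; it lies within that span. Where a further step of this class comes in, to get the barrier in the conductor-like model of acetonitrile, take 1.9 kcal/mol off the one in the gas phase; the margin that goes with the estimate is 1.2 kcal/mol (so far does the span reach from its median); the margin is on the shift alone, not on how true the continuum model is; with 1.2 kcal/mol of margin on 1.9 kcal/mol, eight cases of ten share the sign of the shift, while its size runs from -3.1 kcal/mol to -1.3 kcal/mol. For the step at hand, 34.1 kcal/mol less 1.9 kcal/mol gives 32.2 kcal/mol; computed in the conductor-like model of acetonitrile, the barrier is 32.3 kcal/mol, and that leaves 0.1 kcal/mol, inside the margin; had nothing been taken off, 1.8 kcal/mol would lie between the two.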